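Start with what the drawing shows. The reactant `O=CCCCO` is a chain of four carbons with an aldehyde at one end and a hydroxyl group at the other. With labels it is `O[CH2:8][CH2:6][CH2:7][CH:9]=[O:1]`. C8 carries the hydroxyl group and the hydrogen H8. C9 is the aldehyde carbon, doubly bonded to O1. Between them lie the two methylene carbons C6 and C7.

The products are two molecules of the same enol, `C=CO`. To get there, O1-H8 forms. C8-H8 breaks. C6-C7 breaks, and the chain comes apart in the middle. C8-C6 rises to a double bond and C7-C9 rises to a double bond, while C9-O1 drops to a single bond. The atoms H8, C8, C6, C7, C9 and O1 make up a ring of six atoms at the transition state.

What would one expect from the structures alone? The forecaster reasoned that the hydroxyl group on C8 should weaken the bond to H8 and should help the new double bond next to it. It thought that O1 would take up a hydrogen readily, which should bring the barrier down. Against that, the forecaster argued that a strong carbon-carbon single bond would have to be cut and that two enols would be costly products, so it expected a barrier that could not be small. On the sequence, the forecaster thought that the light hydrogen would move toward O1 while the carbon-carbon bond should still be only partly stretched. The forecaster judged that the transition state would be central. It expected no intermediate, so the path should run in one stage.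

Now along the path. Two conventions are needed: energies are given in electronic energy at B3LYP-D3(BJ)/def2-SVP in the gas phase, unless something else is named, and a barrier is counted from the minimum at the reactant end of the path. Also, bond orders are Wiberg bond orders in the IAO basis and charges are IAO charges.

Near the reactant end, the things to look at are the distance from H8 to O1 and the length of the middle bond of the chain. In the calculation, 3% into the stretch of the path in which the bonds change, the electronic energy at B3LYP-D3(BJ)/def2-SVP in the gas phase stands at 19.4 kcal/mol above the minimum at the reactant end of the path; O1-H8 is 1.87 Å long (bond order 0.04), C8-H8 is 1.09 Å long (0.91), C6-C7 is 1.75 Å long (0.91).

Next, look at the top of the profile, where H8 stands between its two partners C8 and O1. According to the calculation, the transition state comes at 57% of the stretch of the path in which the bonds change. There, 57% into the stretch of the path in which the bonds change, the electronic energy at B3LYP-D3(BJ)/def2-SVP in the gas phase stands at 59.5 kcal/mol above the minimum at the reactant end of the path; O1-H8 is 1.19 Å long (bond order 0.47), C8-H8 is 1.40 Å long (0.40), C6-C7 is 2.21 Å long (0.41).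

How do the two breaking bonds compare at that point? The calculation finds that at the transition state, C6-C7 and C8-H8 are about equally far along. On the place of the saddle point: the blind forecast that the transition state would be central holds: judged by how far the bond changes have come, the transition state is central.

Do the bonds change one by one? The midpoints of the three changes speak to that. By the computed bond orders, C6-C7 is half changed at 52% of the stretch of the path in which the bonds change, and C8-H8 is half changed at 54% of that stretch. For the new bond to oxygen, O1-H8 is half changed at 55% of that stretch. On the sequence: the blind forecast that O1-H8 would change before C6-C7 along the path stays open: the calculation does not settle it. On the shape of the path: the forecast that the path would run in one stage holds: the path runs in one stage.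

That leaves the height of the climb. The calculation gives a barrier of 59.5 kcal/mol in electronic energy above the minimum at the reactant end of the path at B3LYP-D3(BJ)/def2-SVP in the gas phase. The second level, on the same geometries, gives a barrier of 64.1 kcal/mol in electronic energy above the minimum at the reactant end of the path at ωB97M-V/def2-TZVP//B3LYP-D3(BJ)/def2-SVP in the gas phase. On the height: the blind forecast of 42.0 kcal/mol for the barrier in electronic energy above the minimum at the reactant end of the path at B3LYP-D3(BJ)/def2-SVP in the gas phase came out 17.5 kcal/mol too low.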